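I read the drawing. One partner is `[CH2:1]=[O+:4][O-:9]`. The other is `C[C:8]1=[CH:6]CCCC1=O` in the methyl member and `CO[C:8]1=[CH:6]CCCC1=O` in the methoxy member. Both are six-membered ring ketones with one ring double bond, C8-C6. C8 sits next to the ketone carbon and carries the group. C6 carries a hydrogen.

Now the bonds. C1-C8 forms. O9-C6 forms. C8-C6 drops to a single bond. C1-O4 drops to a single bond. A new ring closes through C1, O4, O9, C6 and C8. So the group that varies stands right on an atom that gains a bond. I take that as the one change.

What could that change do? The forecaster reasoned that O9 would act as the nucleophilic end toward C6. It reasoned that the lone pair of the methoxy oxygen would push density through the double bond onto C6. It thought this push would blunt C6 toward O9. The forecaster judged that a methyl group would leave the acceptor character of the ring largely intact. The forecaster expected the methyl member to have the lower barrier, and it guessed a size for the gap.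

The level is ωB97M-V/def2-TZVP//B3LYP-D3(BJ)/def2-SVP in the gas phase and the energies are given in electronic energy, unless something else is named; a barrier is counted from the separated molecules. The blind forecast that the methyl member would have the lower barrier holds: the barrier in electronic energy above the separated molecules at ωB97M-V/def2-TZVP//B3LYP-D3(BJ)/def2-SVP in the gas phase for the methoxy member, -2.9 kcal/mol, is higher than that for the methyl member, -4.2 kcal/mol. On the size of the gap, the blind forecast of 2.0 kcal/mol for the gap by which the methyl member would lie below the other, both barriers taken in electronic energy above the separated molecules at ωB97M-V/def2-TZVP//B3LYP-D3(BJ)/def2-SVP in the gas phase, came out 0.7 kcal/mol too large, which counts as a hit. With the methoxy group on C8, the barrier in electronic energy above the separated molecules at ωB97M-V/def2-TZVP//B3LYP-D3(BJ)/def2-SVP in the gas phase of the methoxy member lies 1.3 kcal/mol above that of the methyl member.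

Now I look inside each transition state. By bond order is meant the Wiberg bond order in the IAO basis, by charge the IAO charge, at B3LYP-D3(BJ)/def2-SVP. I start with the two forming bonds, C1-C8 and O9-C6, one member at a time. At the transition state of the methyl member, C1-C8 and O9-C6 are about equally far along. At the transition state of the methoxy member, C1-C8 and O9-C6 are about equally far along.

How far have they come? The mean share of their change in bond order that the two forming bonds have made at the transition state of the methoxy member, 24%, is larger than that at the transition state of the methyl member, 17%. The transition state is early in both members.

I go to the atom that carries the group. The charge on C8 at the transition state of the methyl member, -0.07 e, is more negative than that at the transition state of the methoxy member, 0.12 e. Then its ring partner in the double bond. The charge on C6 at the transition state of the methyl member, -0.04 e, is more positive than that at the transition state of the methoxy member, -0.09 e. I check the other end of the new ring as well. The two members are about the same in the charge on C1, the charge on O9 and the synchronicity, all at the transition state.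

Where does the step end? The reaction energy in electronic energy between the separate, relaxed molecules of the two sides at ωB97M-V/def2-TZVP//B3LYP-D3(BJ)/def2-SVP in the gas phase for the methyl member, -66.5 kcal/mol, is lower than that for the methoxy member, -65.3 kcal/mol. I look at the barriers once more. The barrier in electronic energy above the separated molecules at B3LYP-D3(BJ)/def2-SVP in the gas phase for the methyl member, -7.7 kcal/mol, and that for the methoxy member, -6.8 kcal/mol, are about the same.

Does the charge on C6 go along with the barrier here?

In this pair the lower barrier in electronic energy above the separated molecules at ωB97M-V/def2-TZVP//B3LYP-D3(BJ)/def2-SVP in the gas phase goes with the less negative charge on C6 at the transition state.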